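Let us begin with what the forecaster could see and what it could not. It had the structures on the board and the two bonds that change, and it had no number from any calculation. We write the step out: `[Cl:3][c:7]1nc(c2c(n1)n(Cc1ccccc1)cn2)-c1occc1.c1[n-:9]ccc1>>[Cl-:3].n1c2c(c(-c3ccco3)n[c:7]1-[n:9]1cccc1)ncn2Cc1ccccc1`. What happens here is an attack by an anion at a halogen-bearing aromatic carbon.

In the substrate, C7 carries Cl3 and is bonded to two nitrogens of the six-membered ring. That ring is fused to a five-membered ring bearing the benzyl group, and it also carries the furyl group. The pyrrolide has its negative charge on N9.

The forecaster reasoned that those two nitrogens would draw density away from C7 and carry the charge entering the ring. It judged that the fused five-membered ring would give a little density back. The forecaster concluded that the substrate would be a good electrophile without being exceptional. The forecaster judged the pyrrolide a soft and weakly basic anion, and it thought chloride a good leaving group. It expected one dominant transition state in which the bond to N9 would be formed to a good degree and the bond to Cl3 only moderately stretched. It reasoned that the barrier would be a true climb out of the well of the bound partners. It also expected that climb to pay for disturbing the ring and for losing the contacts between the partners, while charge delocalisation would pay some of it back. The forecaster concluded with one value for the barrier and one length for each changing bond.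

Now we turn to the calculation. Behind coordinates and energies stands OrbMol v2, a neural network potential. Gas-phase electronic energy is meant, counted from the complex of the two partners.

How high is the climb? The step comes out with a 20.2 kcal/mol barrier. The blind forecast of 13.0 kcal/mol for the barrier proved 7.2 kcal/mol too low. Across the whole step we note a reaction energy of -31.5 kcal/mol, from one end of the path to the other, with the products still together as one complex. Only one starting arrangement and conformer of the partners was followed.

Now the geometry at the board. Bond orders (Wiberg) and charges were computed with GFN2-xTB. For the new bond we read C7-N9 measuring 1.40 Å at the product end. Beside that we write C7-N9 with a bond order of 0.37 in the transition state and C7-N9 measuring 2.06 Å at the saddle point. The guess of 1.85 Å for C7-N9 came out 0.21 Å too short.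

Then we take the bond to chlorine, with Cl3-C7 of length 1.75 Å at the path's reactant end. Next to it go Cl3-C7 with a bond order of 0.92 in the transition structure and Cl3-C7 measuring 1.77 Å at the saddle. The guess of 2.05 Å for Cl3-C7 proved 0.28 Å too long. The potential was built to copy ωB97M-V in def2-TZVPD. A fit to DFT on similar steps lowered the energy of the saddle point by three tenths of a kcal/mol.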